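Bonds to be made and broken in `CC(C)[C@@:4](C)([CH3:6])[S@@:8](C)=[O:9]>>CC(C)[C:4](C)=[CH2:6].C[S:8][OH:9]`: H6-O9 has to form, while H6-C6 and C4-S8 have to break. As drawn, from left to right, this step is a sulfoxide syn elimination. C6-C4 rises to a double bond, and S8-O9 drops to a single bond.

Start with the reactant, `CC(C)C(C)(C)[S@@](C)=O`. C4 is a carbon with no hydrogen on it: its four neighbours are S8, C6, an unlabelled methyl group and an isopropyl group. C6 is itself a methyl group in the reactant, and H6 is one of its three hydrogens. The unlabelled methyl group on C4 is the same kind of group as C6 in the plain structure; the labels alone pick C6 as the carbon that gives up a hydrogen. The isopropyl group has a hydrogen on its central carbon as well, and the step as drawn leaves that group untouched. S8 has three partners: C4, O9 and a methyl group of its own. O9 is drawn with a double bond to S8, carries no hydrogen and has no other neighbour. No second reagent appears in the drawn reaction: the hydrogen that O9 picks up comes from within the same molecule.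

Two molecules come out. In `[CH2:6]=[C:4](C)C(C)C`, C4 and C6 are the new alkene carbons: C4 bears the methyl group and the isopropyl group, and C6 is a methylene end. In `C[S:8][OH:9]`, S8 keeps its methyl group and O9 now bears the former H6.

Electronic energies in the gas phase, barriers from the reactant at its lowest located minimum; both levels on geometries from B3LYP-D3(BJ)/def2-SVP. This step's barrier reads 32.1 kcal/mol at M06-2X/def2-TZVP and 33.5 kcal/mol at ωB97M-V/def2-TZVP, a move by +1.4 kcal/mol. That move has a median of +1.6 kcal/mol in its class (48 steps computed alike) and runs from +1.1 kcal/mol to +1.8 kcal/mol in eight of ten: this step lies inside that span. Add the class's median to a barrier at M06-2X/def2-TZVP: in eight of ten or more of these steps the sum lay within 0.5 kcal/mol of the barrier at ωB97M-V/def2-TZVP; on a next step of the class allow for as much. For this step too the sum came within the allowance: 33.7 kcal/mol, 0.2 kcal/mol from its barrier at ωB97M-V/def2-TZVP; taken as it is, the barrier at M06-2X/def2-TZVP misses that at ωB97M-V/def2-TZVP by 1.4 kcal/mol; this step is one of the 48 steps counted.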